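The step: `C[N-:9][N+:6]#[C:1]c1ccccc1.CS(=O)(=O)[C:4]#[N:5]>>CS(=O)(=O)[c:4]1[n:9](C)[n:6][c:1](-c2ccccc2)[n:5]1`. Two bonds have to form, C1-N5 and N9-C4, and no bond breaks outright. C1-N6 and N5-C4 are drawn as triple bonds on the left and stand as ring bonds on the right. The new ring in the product has five atoms. The step drawn here, read from left to right, is a 1,3-dipolar cycloaddition of a nitrile imine to a cyano group. Partner A is `C[N-:9][N+:6]#[C:1]c1ccccc1`, which bears C1, N6 and N9, and partner B is `CS(=O)(=O)[C:4]#[N:5]`, which bears C4 and N5.

What sits on the reacting atoms? C1 carries the phenyl ring. N9 carries a methyl group and a formal negative charge, and N6, bonded to both C1 and N9, has a formal positive charge. On the other side, C4 carries the methylsulfonyl group, and N5 is the terminal nitrogen of the cyano group.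

Questions to keep open: how far has each new bond come at the saddle point, which partner gives electrons, how high is the climb, and where does the step end?

Start with the geometry. The saddle point has a single imaginary frequency of 165i cm-1. The two forming bonds stand at 2.52 Å for C1-N5 and 2.12 Å for N9-C4 at the transition state. For scale, the path ends with a C1-N5 distance of 1.37 Å at the product end of the path and an N9-C4 distance of 1.35 Å.

Distances alone leave the electrons out, so on to bond orders. The bond orders are of Wiberg's kind, in the IAO basis and the charges are IAO charges, at B3LYP-D3(BJ)/def2-SVP. The saddle structure has a bond order of 0.13 for C1-N5 at the transition state and a bond order of 0.27 for N9-C4. C1-N5 stands at 9% of its change in bond order, and N9-C4 stands at 17% of its change in bond order. The two drawn triple bonds appear there with a bond order of 2.17 for C1-N6 and a bond order of 2.64 for N5-C4. Where does this lie on the path? The transition state is early.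

Now the electrons. Two orbital gaps bear on the question: the gap from the HOMO of partner B to the LUMO of partner A at B3LYP-D3(BJ)/def2-SVP, 8.0 eV, is larger than the gap from the HOMO of partner A to the LUMO of partner B at B3LYP-D3(BJ)/def2-SVP, 4.0 eV. Next, one nitrogen from each partner, the two that end up in the new bonds. N9 carries a charge of -0.31 e on N9 at the reactant end of the path and then a charge of -0.22 e on N9 at the transition state. N5 carries a charge of -0.22 e on N5 at the reactant end of the path and then a charge of -0.30 e on N5 at the transition state.

Last, the energies. The setting, unless another is named: electronic energy, ωB97M-V/def2-TZVP//B3LYP-D3(BJ)/def2-SVP, the gas phase, with a barrier measured from the complex of the two partners. The calculation gives a barrier of 3.2 kcal/mol above the complex of the two partners, in electronic energy at ωB97M-V/def2-TZVP//B3LYP-D3(BJ)/def2-SVP in the gas phase. The computed path ends with a -92.8 kcal/mol reaction energy between the minima at the two ends of the path, in electronic energy at ωB97M-V/def2-TZVP//B3LYP-D3(BJ)/def2-SVP in the gas phase.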